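`COc1cccc(-c2cc[n:9]cc2)c1.[CH2:3]1[O:8][O:5]1`

The bonds at stake are N9-O8, O8-O5 and O8-C3, in the reaction as drawn, `COc1cccc(-c2cc[n:9]cc2)c1.[CH2:3]1[O:8][O:5]1>>COc1cccc(-c2cc[n+:9]([O-:8])cc2)c1.[CH2:3]=[O:5]`: N9-O8 forms, and O8-O5 and O8-C3 break. O5-C3 rises to a double bond, and C3 and O5 make up the carbonyl compound on the right. As drawn, from left to right, this step is an oxidation of a pyridine at nitrogen to its N-oxide by a dioxirane. The oxidant as drawn is a three-membered ring of one carbon and two oxygens. Its oxygen O8 passes to the nitrogen N9 of the pyridine ring, which carries a methoxyphenyl group at the carbon para to N9. On the right, N9 bears a formal positive charge and O8 a formal negative charge. The methoxy group and the ring that bears it stay as drawn on both sides.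

How high is the saddle point that connects these two sides? Which number belongs to which kind of energy, and how far apart do those numbers stand? One convention applies to what comes next: unless something else is named, an energy here is an electronic energy at ωB97M-V/def2-TZVP on geometries from B3LYP-D3(BJ)/def2-SVP in the gas phase and a barrier is counted from the separated molecules. The saddle point presents a 20.0 kcal/mol barrier above the separated molecules, in electronic energy at ωB97M-V/def2-TZVP//B3LYP-D3(BJ)/def2-SVP in the gas phase. This bare electronic energy is the starting point for everything that comes below.

Next in line is the zero-point energy, and here the barrier, counted from the separated molecules, moves by 0.0 kcal/mol when electronic energy with zero-point energy takes the place of electronic energy at B3LYP-D3(BJ)/def2-SVP in the gas phase: the two values count as about the same. The enthalpy of activation is the enthalpy difference between the saddle point and the separated reactants, which means the electronic difference plus the zero-point and thermal corrections. For that quantity, the barrier, counted from the separated molecules, moves by 0.0 kcal/mol when enthalpy takes the place of electronic energy at B3LYP-D3(BJ)/def2-SVP in the gas phase: the two values count as about the same. Free energy is the next kind, and it presents a 30.3 kcal/mol barrier above the separated molecules, in free energy (harmonic, 1 atm) at ωB97M-V/def2-TZVP//B3LYP-D3(BJ)/def2-SVP in the gas phase. Expressed as a shift, the barrier, counted from the separated molecules, rises by 10.3 kcal/mol when free energy (harmonic, 1 atm) takes the place of electronic energy at B3LYP-D3(BJ)/def2-SVP in the gas phase.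

The free energy also depends on how the low modes are treated. The treatment after Grimme yields a 31.5 kcal/mol barrier above the separated molecules, in free energy (low modes after Grimme, 1 atm) at ωB97M-V/def2-TZVP//B3LYP-D3(BJ)/def2-SVP in the gas phase. The standard state is the remaining choice within the free energy. Going over to the other standard state in the harmonic treatment yields a 28.4 kcal/mol barrier above the separated molecules, in free energy (harmonic, 1 M) at ωB97M-V/def2-TZVP//B3LYP-D3(BJ)/def2-SVP in the gas phase. That move with the treatment after Grimme yields a 29.6 kcal/mol barrier above the separated molecules, in free energy (low modes after Grimme, 1 M) at ωB97M-V/def2-TZVP//B3LYP-D3(BJ)/def2-SVP in the gas phase.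

What does the step lead to? The step ends on a reaction energy that comes to -30.1 kcal/mol between the minima at the two ends of the path, in electronic energy at ωB97M-V/def2-TZVP//B3LYP-D3(BJ)/def2-SVP in the gas phase. The calculation also returns a reaction energy that comes to -37.2 kcal/mol between the minima at the two ends of the path, in electronic energy at B3LYP-D3(BJ)/def2-SVP in the gas phase.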